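`C[n:3]1[nH][c:2](O)[c:1](N)[c:6]1=[O:8]`

Student: How far does the barrier of this ring contraction move when the same saddle point is evaluated at other levels?

Tutor: Look at the ring in which the bonds change. At the saddle point the reacting atoms form a ring of four atoms: N3, C2, C1 and C6. The reactant `C[n:3]1[nH][c:2](O)[c:1](N)[c:6]1=[O:8]` is a five-membered ring in which N3 carries a methyl group and is bonded to the carbonyl carbon C6. C6 is joined to C1, which bears the amino group, and C1 is joined to C2, which bears the hydroxyl group. In the product `C[N:3]1N[C@@:2]1(O)[C:1](N)=[C:6]=[O:8]` the bond N3-C6 breaks, and N3-C2 forms. A three-membered ring results, made of N3, its nitrogen neighbour and C2. C6 is left outside that ring, held by C1 and O8 alone.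

The saddle point and the minima on both sides were optimised at B3LYP-D3(BJ)/def2-SVP, and every other level enters as a single point on those geometries. Two things are open. How high is the barrier at each level? And by how much does each other level shift it against the level of the geometries?

A convention comes before the energies: energies are given in electronic energy at B3LYP-D3(BJ)/def2-SVP in the gas phase, unless something else is named, and a barrier is counted from the minimum at the reactant end of the path.

For the barriers, the calculation finds that with the saddle point and the minima on both sides kept as optimised at B3LYP-D3(BJ)/def2-SVP, the barrier in electronic energy above the minimum at the reactant end of the path in the gas phase comes to 83.5 kcal/mol at B3LYP-D3(BJ)/def2-SVP, 83.6 kcal/mol at B3LYP/def2-SVP and 82.1 kcal/mol at M06-2X/def2-TZVP.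

The reaction energies come next. At the level of the geometries the calculation gives a reaction energy in electronic energy between the minima at the two ends of the path at B3LYP-D3(BJ)/def2-SVP in the gas phase that comes to 62.4 kcal/mol. With the dispersion term left out it gives a reaction energy in electronic energy between the minima at the two ends of the path at B3LYP/def2-SVP//B3LYP-D3(BJ)/def2-SVP in the gas phase that comes to 61.8 kcal/mol. The third level gives a reaction energy in electronic energy between the minima at the two ends of the path at M06-2X/def2-TZVP//B3LYP-D3(BJ)/def2-SVP in the gas phase that comes to 57.2 kcal/mol.

Now the shifts of the barrier, in the same order of levels. As for the dispersion term, at B3LYP-D3(BJ)/def2-SVP, in electronic energy, the D3(BJ) dispersion term moves the barrier, counted from the minimum at the reactant end of the path, by 0.1 kcal/mol, which counts as about the same. As for the third level, set against B3LYP-D3(BJ)/def2-SVP, M06-2X/def2-TZVP//B3LYP-D3(BJ)/def2-SVP lowers the barrier, counted from the minimum at the reactant end of the path, by 1.4 kcal/mol, both in electronic energy in the gas phase.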